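Drawing to work from: `c1ccc([N-:3][N+:8]#[CH:9])cc1.FC(F)(F)C[C:5]#[CH:2]>>FC(F)(F)C[c:5]1[n:3](-c2ccccc2)[n:8][cH:9][cH:2]1`. The phenyl ring sits on N3, and N8 stands between N3 and C9. C9 carries only a hydrogen. On the alkyne, C2 also carries only a hydrogen, while C5 bears the methylene that links to the trifluoromethyl group. C9-C2 and N3-C5 form. The product ring has five atoms, with the phenyl-bearing N3 next to C5.

The step drawn here, read from left to right, is a 1,3-dipolar cycloaddition of a nitrile imine to an alkyne.

The forecaster reasoned that the driving force lay in trading two pi bonds for two sigma bonds and in gaining an aromatic ring. One would expect a strongly downhill step from that. The forecaster thought the phenyl group would trim that drive by stabilising the dipole in the reactant.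

The barrier needs its own reasoning. The forecaster assumed that a small gap between this reactive dipole and a simple alkyne would keep the intrinsic barrier small. The phenyl group on N3 should add a little to it, and the trifluoromethyl group should take a little off by pulling density from the alkyne. The forecaster judged the pairing of C5 with N3 to be the less favourable one, which would add a little more.

Here the level is ωB97M-V/def2-TZVP//B3LYP-D3(BJ)/def2-SVP in the gas phase, energies are told in electronic energy and a barrier is measured from the separated molecules, save where something else is named.

Bare electronic energy comes first: the calculation gives a 6.6 kcal/mol barrier in electronic energy above the separated molecules at ωB97M-V/def2-TZVP//B3LYP-D3(BJ)/def2-SVP in the gas phase.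

The blind forecast of 13.0 kcal/mol for the barrier in electronic energy above the separated molecules at ωB97M-V/def2-TZVP//B3LYP-D3(BJ)/def2-SVP in the gas phase turned out 6.4 kcal/mol too high.

Zero-point energy comes next, with a 7.2 kcal/mol barrier in electronic energy with zero-point energy above the separated molecules at ωB97M-V/def2-TZVP//B3LYP-D3(BJ)/def2-SVP in the gas phase. Going from electronic energy to electronic energy with zero-point energy at B3LYP-D3(BJ)/def2-SVP in the gas phase moves the barrier, counted from the separated molecules, by 0.6 kcal/mol: the two values count as about the same.

The enthalpy of activation is the enthalpy difference between the saddle point and the separated reactants, that is, electronic energy plus zero-point and thermal energy plus the pressure-volume term.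

For this step the enthalpy entry is a 7.1 kcal/mol barrier in enthalpy above the separated molecules at ωB97M-V/def2-TZVP//B3LYP-D3(BJ)/def2-SVP in the gas phase. Going from electronic energy to enthalpy at B3LYP-D3(BJ)/def2-SVP in the gas phase moves the barrier, counted from the separated molecules, by 0.5 kcal/mol: the two values count as about the same.

Free energy is the next kind, and the harmonic treatment has a 19.0 kcal/mol barrier in free energy (harmonic, 1 atm) above the separated molecules at ωB97M-V/def2-TZVP//B3LYP-D3(BJ)/def2-SVP in the gas phase. Going from electronic energy to free energy (harmonic, 1 atm) at B3LYP-D3(BJ)/def2-SVP in the gas phase raises the barrier, counted from the separated molecules, by 12.4 kcal/mol.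

With the low modes treated after Grimme, the entry reads as a 20.5 kcal/mol barrier in free energy (low modes after Grimme, 1 atm) above the separated molecules at ωB97M-V/def2-TZVP//B3LYP-D3(BJ)/def2-SVP in the gas phase.

The standard state is the last thing to change. On the molar scale the harmonic treatment has a 17.1 kcal/mol barrier in free energy (harmonic, 1 M) above the separated molecules at ωB97M-V/def2-TZVP//B3LYP-D3(BJ)/def2-SVP in the gas phase. The Grimme treatment on that scale has an 18.6 kcal/mol barrier in free energy (low modes after Grimme, 1 M) above the separated molecules at ωB97M-V/def2-TZVP//B3LYP-D3(BJ)/def2-SVP in the gas phase.

Now to where the step leads. The path ends with a reaction energy that comes to -104.2 kcal/mol in electronic energy between the minima at the two ends of the path at ωB97M-V/def2-TZVP//B3LYP-D3(BJ)/def2-SVP in the gas phase. The calculation adds a reaction energy that comes to -101.2 kcal/mol in electronic energy between the minima at the two ends of the path at B3LYP-D3(BJ)/def2-SVP in the gas phase. It also reports a reaction energy that comes to -110.9 kcal/mol in electronic energy between the separate, relaxed molecules of the two sides at ωB97M-V/def2-TZVP//B3LYP-D3(BJ)/def2-SVP in the gas phase.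

The blind forecast of -70.0 kcal/mol for the reaction energy in electronic energy between the separate, relaxed molecules of the two sides at ωB97M-V/def2-TZVP//B3LYP-D3(BJ)/def2-SVP in the gas phase turned out 40.9 kcal/mol too high.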